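The forecaster had the drawn reaction in front of it, `C[CH:6](C)C.C/[CH:7]=[NH+:5]\[O-:4]>>C[CH:7]([NH:5][OH:4])[C:6](C)(C)C`, along with the level and medium of the calculation, and no computed number of any kind. Partner A is `C/[CH:7]=[NH+:5]\[O-:4]`, which bears O4, N5 and C7, and partner B is `C[CH:6](C)C`, which bears H6 and C6. The drawings settle which bonds change: C6-C7 forms, O4-H6 forms and C6-H6 breaks. The reacting atoms C6, H6, O4, N5 and C7 form a ring of five at the transition state. The drawings give no height for the pass and no distance at its top.

What would the barrier have to pay for? The forecaster reasoned that C6-H6 would be an unactivated tertiary bond with no adjacent pi system or heteroatom to help C6. It reasoned that O4 would be a good acceptor for the hydrogen. Even so, the forecaster concluded that nearly all of the cost of breaking that strong bond would fall due before the new bonds paid anything back. The barrier was expected to carry that cost.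

And the shape at the top? The forecaster expected the hydrogen to stand roughly midway on its journey. It thought C6-C7 would still be long because heavy-atom bonding would trail the motion of the hydrogen. The forecaster pictured a transition state central between reactant and product.

Does one saddle point separate the two ends, or does an intermediate lie between them? The path runs in one stage. Any height needs its terms fixed: unless something else is named, an energy here is an electronic energy at ωB97M-V/def2-TZVP on geometries from B3LYP-D3(BJ)/def2-SVP in the gas phase, and a barrier is counted from the complex of the two partners.

How much must the partners pay merely to reach the shapes they have at the top? The electronic distortion energy of partner A at B3LYP-D3(BJ)/def2-SVP in the gas phase, 30.4 kcal/mol, is smaller than that of partner B, 47.4 kcal/mol. What they get back on contact is an electronic interaction energy of -31.9 kcal/mol between the two distorted partners at the transition state at B3LYP-D3(BJ)/def2-SVP in the gas phase. The 30.4 kcal/mol of electronic energy to distort partner A, the 47.4 kcal/mol of electronic energy to distort partner B and the electronic interaction energy of -31.9 kcal/mol between them add up to the barrier of 45.9 kcal/mol in electronic energy above the separated molecules at B3LYP-D3(BJ)/def2-SVP in the gas phase. How high, then, is the barrier that the forecast spoke of? The calculation arrives at a barrier of 53.3 kcal/mol in electronic energy above the complex of the two partners at ωB97M-V/def2-TZVP//B3LYP-D3(BJ)/def2-SVP in the gas phase; the blind forecast of 48.0 kcal/mol for the barrier in electronic energy above the complex of the two partners at ωB97M-V/def2-TZVP//B3LYP-D3(BJ)/def2-SVP in the gas phase came out 5.3 kcal/mol too low.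

What waits at the far end? The path closes with a reaction energy in electronic energy between the minima at the two ends of the path at ωB97M-V/def2-TZVP//B3LYP-D3(BJ)/def2-SVP in the gas phase that comes to -12.5 kcal/mol. And what separates the frontier orbitals of the two partners? The gap from the HOMO of partner B to the LUMO of partner A at B3LYP-D3(BJ)/def2-SVP, 8.2 eV, is larger than the gap from the HOMO of partner A to the LUMO of partner B at B3LYP-D3(BJ)/def2-SVP, 7.3 eV.

Now the distances. Take the breaking bond, which opens the path with C6-H6 at 1.10 Å at the reactant end of the path. The optimised structure then has C6-H6 at 1.53 Å at the transition state; the forecast of 1.40 Å for C6-H6 came out 0.13 Å too short. How long is the new carbon-carbon contact at the same point? The computed geometry has C6-C7 at 2.53 Å; the forecast of 2.25 Å for C6-C7 came out 0.28 Å too short. The bond to oxygen needs its two values as well: O4-H6 at 1.14 Å and O4-H6 at 0.97 Å at the product end of the path.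

Distances alone leave open how much bonding is present, and that needs a measure: the charges are IAO charges and the bond orders are of Wiberg's kind, in the IAO basis, at B3LYP-D3(BJ)/def2-SVP. What are the bond orders themselves? The calculation assigns a bond order of 0.34 for C6-C7 at the transition state, a bond order of 0.54 for O4-H6 and a bond order of 0.33 for C6-H6. The hydrogen in transit carries 0.13 e on H6 at the reactant end of the path, and then 0.25 e on H6 at the transition state. How far has each bond travelled? C6-H6 stands at 64% of its change in bond order; O4-H6 stands at 62% of its change in bond order; C6-C7 stands at 36% of its change in bond order. The three forming and breaking bonds have made 54% of their change in bond order on average, with a synchronicity of 0.83 at the transition state. As to where the saddle point stands on the path, the blind forecast that the transition state would be central holds: the transition state is central.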